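Question: how does the ring of `C[CH:5]1[CH2:6][C:3](O)(O)[NH:7]1` come apart into `N=C(O)O` and `C=CC`, how high is the barrier, and what does the transition state look like?

The forecaster could see the drawn structures, the list of bonds that change, the level and the medium; it saw no number of the calculation. The structures say this much. The reactant is a four-membered ring made of C3, C6, C5 and N7. C3 bears two hydroxyl groups and C5 bears a methyl group. C3-C6 breaks and C5-N7 breaks. C5-C6 rises to a double bond in the alkene, and C3-N7 rises to a double bond in the other fragment. With labels the step is `C[CH:5]1[NH:7][C:3](O)(O)[CH2:6]1>>O[C:3](O)=[NH:7].C[CH:5]=[CH2:6]`.

The forecaster reasoned that a four-centre splitting of this type has no easy symmetric route, so it expected a steep barrier. It thought that the uneven distribution of charge in the ring would bring that barrier down by letting the two cleavages run out of step. The forecaster argued that the lone pair on N7 could feed into C3 while C3-C6 stretches, and that C6 would be left with some negative character. It reasoned that the methyl group should steady positive character on C5 while C5-N7 lengthens. C3-C6 was therefore expected to be stretched further than C5-N7 at the saddle point. The forecaster pictured both bonds about midway between bonded and separated, so it expected a central transition state.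

Now the geometry. The ring starts with a C3-C6 distance of 1.54 Å at the reactant end of the path and a C5-N7 distance of 1.49 Å. At the saddle point, where the reacting atoms form a ring of four atoms, the optimised structure has a C3-C6 distance of 2.12 Å at the transition state. On this distance, the forecast of 2.25 Å for C3-C6 is 0.13 Å longer than the calculated value and counts as a hit. The other breaking bond shows a C5-N7 distance of 2.00 Å. The forecast of 2.05 Å for C5-N7 is 0.05 Å longer than the calculated value and counts as a hit.

The energy comes next, and its convention is needed: the level is M06-2X/def2-TZVP//B3LYP-D3(BJ)/def2-SVP in the gas phase and the energies are given in electronic energy, unless something else is named; a barrier is counted from the minimum at the reactant end of the path. The calculation finds a barrier in electronic energy above the minimum at the reactant end of the path at M06-2X/def2-TZVP//B3LYP-D3(BJ)/def2-SVP in the gas phase that comes to 66.8 kcal/mol. For this height, the blind forecast of 48.0 kcal/mol for the barrier in electronic energy above the minimum at the reactant end of the path at M06-2X/def2-TZVP//B3LYP-D3(BJ)/def2-SVP in the gas phase lies 18.8 kcal/mol under the calculated value. Across the whole step there is a -1.2 kcal/mol reaction energy in electronic energy between the minima at the two ends of the path at M06-2X/def2-TZVP//B3LYP-D3(BJ)/def2-SVP in the gas phase.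

What remains is how far the bonds have come at the saddle point. For that question, the bond orders are of Wiberg's kind, in the IAO basis and the charges are IAO charges, at B3LYP-D3(BJ)/def2-SVP. Of the breaking bonds, C3-C6 has covered 66% of the way to its product bond order at the transition state, and C5-N7 has covered 60% of the way to its product bond order. On average the two breaking bonds stand at 63% of their change in bond order. The two bonds that gain order stand at a C5-C6 bond order of 1.26 and a C3-N7 bond order of 1.22. As to the course of the path, along the path the bonds change in one stage. Concerning the position of the saddle point, the blind forecast that the transition state would be central does not hold: this is a late transition state.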